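`O=[C:6]=[CH:3]F.Fc1cc(F)cc([CH:5]=[O:4])c1>>O=[C:6]1[C@@H:3](F)[C@H:5](c2cc(F)cc(F)c2)[O:4]1`

`CO[CH:3]=[C:6]=O.Fc1cc(F)cc([CH:5]=[O:4])c1>>CO[C@@H:3]1[C:6](=O)[O:4][C@H:5]1c1cc(F)cc(F)c1`

The two reactions drawn here belong to one class: read from left to right, each is a [2+2] cycloaddition of a ketene with a carbonyl compound to a beta-lactone.

The single change between the two structures is the group on C3: a fluorine atom in the fluoro member, a methoxy group in the methoxy member. That group is bonded directly to C3, which also bears one hydrogen, and C3 is a reacting atom that gains a bond. The ketene is fluoroketene in the fluoro member and methoxyketene in the methoxy member; in each, C3 is doubly bonded to C6, and C6 is doubly bonded to an unlabelled oxygen atom. The second molecule is the same in both members: a benzaldehyde with fluorine atoms on the two ring positions meta to the aldehyde group, whose carbon is C5 and whose oxygen is O4. In both members two bonds form: C3-C5 joins the substituted ketene carbon to the aldehyde carbon, and C6-O4 joins the central ketene carbon to the aldehyde oxygen. The C3-C6 double bond drops to a single bond, and the C5-O4 double bond drops to a single bond. Each product holds a four-membered ring of C3, C5, O4 and C6. In that ring, C5 carries the difluorophenyl ring, C3 carries a hydrogen and the varied group, and C6 is the carbonyl carbon of the lactone. Both products are drawn with defined configurations at C3 and C5.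

The two barriers have one kind of zero: the separated molecules; the kind of energy and the medium stay the same throughout: electronic energy, in the gas phase; each structure is the one optimised at B3LYP-D3(BJ)/def2-SVP, whatever the level of its energy; a gap is called only where it is larger than 1.0 kcal/mol. The fluoro member comes to a barrier of 5.9 kcal/mol at B3LYP-D3(BJ)/def2-SVP, the methoxy member to one of 5.8 kcal/mol: 0.1 kcal/mol apart, and so too close to call. At ωB97M-V/def2-TZVP the barrier is 11.3 kcal/mol for the fluoro member and 12.5 kcal/mol for the methoxy member: the two lie 1.2 kcal/mol apart, and the fluoro member has the lower barrier. From B3LYP-D3(BJ)/def2-SVP to ωB97M-V/def2-TZVP the fluoro member's barrier moves by +5.4 kcal/mol and the methoxy member's by +6.7 kcal/mol; taken as the methoxy member's barrier less the fluoro member's, the gap is -0.1 kcal/mol at B3LYP-D3(BJ)/def2-SVP and +1.2 kcal/mol at ωB97M-V/def2-TZVP, a move of 1.3 kcal/mol. Taking the counted pairs of the class together, 461 pairs of 357 reactions, the same change of level moves a barrier by 4.7 kcal/mol in the median and a pair's gap by 0.7 kcal/mol, sizes without sign; eight of ten gaps move by 1.5 kcal/mol or less; where the gap is called at B3LYP-D3(BJ)/def2-SVP, in 338 pairs, the order holds at ωB97M-V/def2-TZVP in 306, turns in 4 and is too close to call in 28; this pair is among those counted. If a further pair of this class is in question, the gap at B3LYP-D3(BJ)/def2-SVP stands for the gap at ωB97M-V/def2-TZVP, give or take 1.5 kcal/mol in eight cases of ten; a barrier by itself moves by 4.7 kcal/mol in the median, at least twice as far as a gap (0.7 kcal/mol); what is counted is how the change of level carries through a pair, not the error of either level. Here the gap moves by 1.3 kcal/mol and so lies within the 1.5 kcal/mol that eight of ten keep; and an order that cannot be called at B3LYP-D3(BJ)/def2-SVP is called at ωB97M-V/def2-TZVP: the lower barrier is the fluoro member's.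

How often such an estimate holds was counted on some computed cases of the class; for further cases it may hold less often.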